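`[H]/[N:4]=[C:3](\C)[O:8][C:1](N)=O`

C3 carries a methyl group, and C1 carries an amino group and a doubly bonded oxygen, in the reaction as drawn: `[H]/[N:4]=[C:3](\C)[O:8][C:1](N)=O>>C[C:3]([NH:4][C:1](N)=O)=[O:8]`.

In this step a carbon-nitrogen bond forms, a carbon-oxygen bond breaks, a carbon-oxygen single bond becomes a double bond and a carbon-nitrogen double bond becomes a single bond; the steps of its class, steps that start from one molecule, taken from two public data sets and computed anew, all share this pattern of bonds between the same elements. Of a structure only the changing bonds, and which of them have an atom in common, decide on membership; 9 non-hydrogen atoms is the largest member's size.

The reactant is a single open-chain molecule in which O8 bridges two carbons. On one side of O8 stands C3, which also bears the methyl group and is double-bonded to N4; N4 carries one hydrogen and nothing else. On the other side stands C1, the carbon of a carbamoyl group, with its amino group and its carbonyl oxygen. N4 and C1 are linked only through C3 and O8, a chain of three bonds. The new bond C1-N4 forms between those two atoms, and C1-O8 breaks. C3-O8 rises to a double bond and C3-N4 drops to a single bond. At the saddle point the reacting atoms C1, N4, C3 and O8 form a ring of four atoms. The product is a urea with an acetyl group on one nitrogen: N4 now bears C1, C3 and its hydrogen, O8 is the carbonyl oxygen on C3, and C1 has N4 in the place of O8.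

The two barriers told here count from the minimum at the reactant end of the path; in this class one molecule passes through the saddle point; all at B3LYP-D3(BJ)/def2-SVP in the gas phase, the geometries and harmonic frequencies too. Zero-point energy is what a molecule's vibrations keep at absolute zero; a barrier takes in its change from starting point to saddle point. This step's barrier goes from 32.5 kcal/mol in electronic energy to 30.7 kcal/mol with zero-point energy: by -1.8 kcal/mol. 46 steps of the class are counted: their median correction is -2.1 kcal/mol, and four of five run from -3.1 kcal/mol to -1.1 kcal/mol; this step's correction lies inside that range. With only the electronic barrier of a further step in hand: take off 2.1 kcal/mol, keep 1.0 kcal/mol as margin; at least four of five counted steps lay inside. What the median correction gives here, 30.4 kcal/mol, misses the computed 30.7 kcal/mol by 0.3 kcal/mol: inside the margin.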